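Take nothing on trust but the drawing: `C[CH:9]([CH3:4])[S@+:6](C)[CH-:7]c1ccccc1>>C[CH:9]=[CH2:4].C[S:6][CH2:7]c1ccccc1`. S6 carries the positive charge and three carbons: a methyl group, C7 and C9. C7 carries the negative charge, a phenyl ring and one hydrogen. C9 holds a methyl group and C4, and C4 is a methyl carbon with H4 among its hydrogens. On the right of the arrow the former H4 sits on C7, S6 keeps C7 and its methyl group, and C9 and C4 are the two alkene carbons, with the remaining methyl group on C9. Read off the labels, H4-C7 forms, H4-C4 breaks, C9-S6 breaks and C4-C9 rises to a double bond.

As drawn, from left to right, this step is an alpha',beta elimination of a free sulfonium ylide over five centres, the ylide carbon taking the beta hydrogen, giving an alkene and a sulfide.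

The drawing names these bonds and the path has to answer for them, one atom at a time. Bond orders are Wiberg bond orders in the IAO basis. Unless something else is named, an energy here is an electronic energy at B3LYP-D3(BJ)/def2-SVP in the gas phase and a barrier is counted from the minimum at the reactant end of the path.

H4 is the atom to watch, with S6 beside it on C9. How far is H4 from C7 at the middle of the stretch, and how much of C9-S6 is left? 50% into the stretch of the path in which the bonds change, the electronic energy at B3LYP-D3(BJ)/def2-SVP in the gas phase stands at 10.7 kcal/mol above the minimum at the reactant end of the path; H4-C7 is 1.84 Å long (bond order 0.16), H4-C4 is 1.16 Å long (0.78), C9-S6 is 2.41 Å long (0.41).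

Where does the transition state lie? 58% of the stretch of the path in which the bonds change lies before the transition state.

How high does the path stand at that point? The calculation gives a barrier of 11.5 kcal/mol at B3LYP-D3(BJ)/def2-SVP in the gas phase, in electronic energy, above the minimum at the reactant end of the path. Beside it stands a barrier of 21.8 kcal/mol at ωB97M-V/def2-TZVP//B3LYP-D3(BJ)/def2-SVP in the gas phase, in electronic energy, above the minimum at the reactant end of the path.

Take H4 again: does it leave C4 and arrive on C7 in one motion, or does one of those two bonds run ahead? Along the path H4-C4 and H4-C7 change together.

And C9-S6, the bond to sulfur: where does it stand against H4-C7 at the transition state? At the transition state, H4-C7 is less advanced than C9-S6.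

How much of the bond change is done at that point, counted over H4-C7, H4-C4 and C9-S6? The three forming and breaking bonds have made 38% of their change in bond order at the transition state, on average: by that measure (under 40% early, over 60% late) it is early; where it lies on the way, in per cent of the stretch, is another measure.

Now go past the transition state and look again at H4 on C7 and at the gap between C9 and S6. 96% into the stretch of the path in which the bonds change, the electronic energy at B3LYP-D3(BJ)/def2-SVP in the gas phase stands at 16.0 kcal/mol below the minimum at the reactant end of the path; H4-C7 is 1.11 Å long (bond order 0.89), H4-C4 is 2.05 Å long (0.04), C9-S6 is 2.77 Å long (0.06). The path goes on beyond the point at 96% of that stretch: the energy there is still 11.0 kcal/mol above the minimum at the product end of the path. The calculation finds a reaction energy of -27.0 kcal/mol at B3LYP-D3(BJ)/def2-SVP in the gas phase, in electronic energy, between the minima at the two ends of the path.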